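Notes to self on this rearrangement, starting from the drawing: `CC(C)O[C:3]([CH2:5][CH2:8][CH:6]=[CH2:1])=[CH2:7]>>CC(C)O[C:3](=[CH2:5])[CH2:7][CH2:1][CH:6]=[CH2:8]`. The isopropoxy group hangs on C3 through its oxygen. C3 also carries the methylene end C7 through a double bond, and the methylene C5 through a single bond. C5 is joined to C8, C8 to C6, and C6 ends in the vinyl carbon C1. None of the other reacting carbons has a group beyond hydrogen. In the product the oxygen still sits on C3. Written without labels, reactant and product are the same string, `C=CCCC(=C)OC(C)C`.

Bond bookkeeping. C1-C7 forms. C8-C5 breaks. C6-C8 rises to a double bond and C5-C3 rises to a double bond. C1-C6 drops to a single bond and C3-C7 drops to a single bond. At the transition state the reacting atoms form a ring of six atoms, in the boat shape.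

What would one say from the structures alone? The forecaster reasoned that an alkoxy group on the middle carbon of one allyl part should ease the barrier against the bare parent diene. It thought that the boat arrangement would cost extra against a chair. From these two effects the forecaster expected a barrier under that of the unsubstituted boat. The forecaster argued that the path should be a mirror image of itself about its midpoint, since both ends are the same molecule. The two sigma bonds should then change together, and the transition state would be central. It expected no intermediate, so the path should run in one stage.

Now the walk along the path. Conventions to fix beforehand: unless something else is named, an energy here is an electronic energy at B3LYP-D3(BJ)/def2-SVP in the gas phase, and a barrier is counted from the minimum at the reactant end of the path; by bond order is meant the Wiberg bond order in the IAO basis, by charge the IAO charge.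

Where do the two ends C1 and C7 stand on the way up, and what is left of the old sigma bond? In the calculation, 24% into the stretch of the path in which the bonds change, the electronic energy at B3LYP-D3(BJ)/def2-SVP in the gas phase stands at 29.7 kcal/mol above the minimum at the reactant end of the path; C1-C7 is 2.39 Å long (bond order 0.14), C8-C5 is 1.85 Å long (0.80).

Next question is where the top lies. The transition state comes at 51% of the stretch of the path in which the bonds change. On the position, the blind forecast that the transition state would be central holds: judged by how far the bond changes have come, the transition state is central.

How high is the top? The computed path has a barrier in electronic energy above the minimum at the reactant end of the path at B3LYP-D3(BJ)/def2-SVP in the gas phase that comes to 40.2 kcal/mol. Single points on the same geometries give a barrier in electronic energy above the minimum at the reactant end of the path at ωB97M-V/def2-TZVP//B3LYP-D3(BJ)/def2-SVP in the gas phase that comes to 45.5 kcal/mol. Regarding the height, the blind forecast of 38.0 kcal/mol for the barrier in electronic energy above the minimum at the reactant end of the path at B3LYP-D3(BJ)/def2-SVP in the gas phase lies 2.2 kcal/mol under the calculated value.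

Beyond the top, the thing to look at is the same pair of distances again. On the product side, 73% into the stretch of the path in which the bonds change, the electronic energy at B3LYP-D3(BJ)/def2-SVP in the gas phase stands at 32.9 kcal/mol above the minimum at the reactant end of the path; C1-C7 is 1.87 Å long (bond order 0.77), C8-C5 is 2.38 Å long (0.16).

Then the sequence of the two sigma bonds. For the new bond, C1-C7 reaches half of its change at 52% of the stretch of the path in which the bonds change. For the old one, C8-C5 reaches half of its change at 47% of that stretch. The blind forecast that the two bonds would change together along the path is left without a verdict here.

Last item, the overall form of the profile: the forecast that the path would run in one stage holds: the path runs in one stage.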